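`C[C:5]1=[C:6](F)[CH2:9][O:2][S@:1](=O)[CH2:4]1>>C[C:5]([C:6](F)=[CH2:9])=[CH2:4].O=[S:1]=[O:2]`

`COC(=O)[C:6]1=[C:5](C)[CH2:4][S@:1](=O)[O:2][CH2:9]1>>COC(=O)[C:6]([C:5](C)=[CH2:4])=[CH2:9].O=[S:1]=[O:2]`

Each of the two reactions drawn here, read from left to right, is a retro-hetero-Diels-Alder loss of sulfur dioxide from a sultine to a diene.

The single change between the two structures stands on C6: the fluoro member carries a fluorine atom there, the methoxycarbonyl member a methoxycarbonyl group joined through its carbonyl carbon. Everything else in the two reactants is the same, except that S1 is drawn with opposite configurations; that hand is arbitrary, since each sultine has the same barrier as its mirror image. Each is a six-membered ring of C4, C5, C6, C9, O2 and S1, in which C5 and C6 share the ring's carbon-carbon double bond and C5 bears a methyl group. C4 and C9 are methylene carbons; C4 is joined to S1 and C9 to O2, and S1 also carries a doubly bonded oxygen atom outside the ring. In both reactions two bonds break, C4-S1 and C9-O2, and the ring opens into two fragments. In the same step C4-C5 rises to a double bond, C6-C9 rises to a double bond, C5-C6 drops to a single bond and O2-S1 rises to a double bond. C6 keeps its substituent and neither breaking bond touches it; C9, next to C6, is the atom that loses its bond to O2. The products are sulfur dioxide, built from S1 and its two oxygen atoms, and a diene with methylene ends at C4 and C9, the methyl group on C5 and the fluorine atom or the methoxycarbonyl group on C6.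

No lower barrier is named where the two lie within 1.0 kcal/mol; the two barriers have the same kind of zero: the reactant at its lowest located minimum; the barriers are given in electronic energy, in the gas phase; no structure is optimised anew for either level: the geometries are those of B3LYP-D3(BJ)/def2-SVP. The fluoro member comes to a barrier of 28.2 kcal/mol at M06-2X/def2-TZVP, the methoxycarbonyl member to one of 24.5 kcal/mol; between the two lies a gap of 3.7 kcal/mol, the methoxycarbonyl member being the lower. The barriers at ωB97M-V/def2-TZVP are 27.6 kcal/mol for the fluoro member and 24.1 kcal/mol for the methoxycarbonyl member: the two lie 3.5 kcal/mol apart, and the methoxycarbonyl member has the lower barrier. The fluoro member's barrier moves by -0.6 kcal/mol from M06-2X/def2-TZVP to ωB97M-V/def2-TZVP, the methoxycarbonyl member's by -0.4 kcal/mol; the gap, the methoxycarbonyl member's barrier less the fluoro member's, goes from -3.7 kcal/mol to -3.5 kcal/mol: a move of 0.2 kcal/mol. Over 306 counted pairs, made of 266 reactions of this class, the sizes of the moves have these medians: 0.4 kcal/mol for a barrier, 0.3 kcal/mol for a gap; for eight of ten gaps the move is 0.5 kcal/mol or less; taken over the 169 pairs whose gap is called at M06-2X/def2-TZVP: the same order at ωB97M-V/def2-TZVP in 156, the other order in none, too close to call in 13; this pair is among those counted. For a further pair of this class, the estimate of the gap at ωB97M-V/def2-TZVP is the gap at M06-2X/def2-TZVP, to within 0.5 kcal/mol in eight cases of ten; the barriers themselves move somewhat further: 0.4 kcal/mol in the median against 0.3 kcal/mol, less than twice as far; how true either level is lies outside these numbers. The gap of this pair moves by 0.2 kcal/mol, which lies within the 0.5 kcal/mol that covers eight cases of ten; the order of the two holds, with the methoxycarbonyl member the lower at M06-2X/def2-TZVP as at ωB97M-V/def2-TZVP.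

How often such an estimate holds was counted on some computed cases of the class; for further cases it may hold less often.

The members are compared by their exo transition states, and the endo ones are left out.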